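`CC[N+:1](=[CH2:9])[O-:6].Fc1c(F)c(F)c([C:7]#[CH:5])c(F)c1F`

I read the drawing and nothing else yet. N1 carries an ethyl group, a double bond to the methylene carbon C9, and a single bond to O6. N1 bears the positive formal charge and O6 the negative one. In the other partner, C7 carries a benzene ring with five fluorine atoms, and C7 is triple-bonded to C5. C5 bears one hydrogen and C7 bears none. The whole change, as drawn: `CC[N+:1](=[CH2:9])[O-:6].Fc1c(F)c(F)c([C:7]#[CH:5])c(F)c1F>>CC[N:1]1[CH2:9][CH:5]=[C:7](c2c(F)c(F)c(F)c(F)c2F)[O:6]1`.

As drawn, from left to right, this step is a 1,3-dipolar cycloaddition of a nitrone to an alkyne.

Now I list the bonds. Two bonds form: C9-C5 and O6-C7. So the methylene end of one partner goes to the terminal carbon of the other, and the oxygen goes to the carbon that bears the fluorinated ring. C9-N1 drops to a single bond. The drawing has a triple bond between C5 and C7 on the left and a double bond between them on the right. N1 stays bonded to O6, and the formal charges are gone on the right. N1, C9, C5, C7 and O6 make one ring of five atoms there. I commit to that list. C9-C5 and O6-C7 are the two bonds I watch from here on.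

For the energies ahead, energies are given in electronic energy at B3LYP-D3(BJ)/def2-SVP in the gas phase and a barrier is counted from the complex of the two partners, unless something else is named. The bond orders are of Wiberg's kind, in the IAO basis.

I start with C9-C5 and O6-C7. The point at 1% of the stretch of the path in which the bonds change has an electronic energy at B3LYP-D3(BJ)/def2-SVP in the gas phase of 7.4 kcal/mol above the complex of the two partners, with 2.65 Å for C9-C5 (bond order 0.06), 2.61 Å for O6-C7 (0.05).

Where does the transition state lie? The transition state comes at 36% of the stretch of the path in which the bonds change. The barrier for joining C9 to C5 and O6 to C7 comes out as a 15.3 kcal/mol barrier in electronic energy above the complex of the two partners at B3LYP-D3(BJ)/def2-SVP in the gas phase. For the same closure of C9-C5 and O6-C7, beside it stands a 19.6 kcal/mol barrier in electronic energy above the complex of the two partners at ωB97M-V/def2-TZVP//B3LYP-D3(BJ)/def2-SVP in the gas phase.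

How far have the two forming bonds come by then? The two forming bonds have made 31% of their change in bond order at the transition state, on average: by that measure (under 40% early, over 60% late) it is early; where it lies on the way, in per cent of the stretch, is another measure. Which of the two has come further there? C9-C5 is further along than O6-C7 at the transition state.

Do the two bonds change together, or one after the other? Along the path O6-C7 lags behind C9-C5. Bond by bond, C9-C5 has made half of its change by 41% of the stretch of the path in which the bonds change, and O6-C7 has made half of its change by 68% of that stretch. The path has a single stage.

Now I check C9 against C5 and O6 against C7 again. The point at 49% of the stretch of the path in which the bonds change has an electronic energy at B3LYP-D3(BJ)/def2-SVP in the gas phase of 12.2 kcal/mol above the complex of the two partners, with 1.83 Å for C9-C5 (bond order 0.67), 2.23 Å for O6-C7 (0.34).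

From the point at 49% of that stretch the energy has 51.0 kcal/mol yet to fall to the minimum at the product end of the path. The whole step has a reaction energy of -38.8 kcal/mol in electronic energy between the minima at the two ends of the path at B3LYP-D3(BJ)/def2-SVP in the gas phase.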